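The furan `CO[c:2]1o[cH:6][cH:5][cH:4]1` carries a methoxy group on C2, right next to the ring oxygen, while C6 on the other side of that oxygen bears only hydrogen. The imine `C/[N:3]=[CH:7]/C1OCCO1` has a methyl group on N3 and a five-membered cyclic acetal on C7. The whole step is `CO[c:2]1o[cH:6][cH:5][cH:4]1.C/[N:3]=[CH:7]/C1OCCO1>>CO[C@@:2]12O[C@@H:6]([CH:5]=[CH:4]1)[C@H:7](C1OCCO1)[N:3]2C`. The step drawn here, read from left to right, is a hetero-Diels-Alder reaction of a diene with a heterodienophile. Two bonds form, C6-C7 and C2-N3. C7-N3 drops to a single bond, C6-C5 and C4-C2 each drop to a single bond, and C5-C4 rises to a double bond. The ring oxygen stays bonded to C2 and C6 and ends up as a one-atom bridge. The transition state is exo, and its reacting atoms form a ring of six atoms.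

The forecaster reasoned that neither the methyl group nor the acetal withdraws electrons strongly. That should leave only a moderate orbital match with the furan ring. A further cost was expected from the furan ring giving up its ring stabilisation at the transition state. Exchanging two pi bonds for two sigma bonds should release energy, but the forecaster reasoned that the lost ring stabilisation and the new oxygen-bridged framework would claw part of it back. An imine was also thought to be a weaker two-atom partner than an alkene. The forecaster concluded that the step should release energy on balance.

The question now is the height of the saddle point. The setting, unless another is named: electronic energy, ωB97M-V/def2-TZVP//B3LYP-D3(BJ)/def2-SVP, the gas phase, with a barrier measured from the separated molecules. The calculation gives a 17.8 kcal/mol barrier at ωB97M-V/def2-TZVP//B3LYP-D3(BJ)/def2-SVP in the gas phase, in electronic energy, above the separated molecules. The blind forecast of 24.0 kcal/mol for the barrier in electronic energy above the separated molecules at ωB97M-V/def2-TZVP//B3LYP-D3(BJ)/def2-SVP in the gas phase lies 6.2 kcal/mol over the calculated value.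

The same saddle point can be quoted in other kinds of energy. The next rung of the ladder is a 19.2 kcal/mol barrier at ωB97M-V/def2-TZVP//B3LYP-D3(BJ)/def2-SVP in the gas phase, in electronic energy with zero-point energy, above the separated molecules. After it comes an 18.4 kcal/mol barrier at ωB97M-V/def2-TZVP//B3LYP-D3(BJ)/def2-SVP in the gas phase, in enthalpy, above the separated molecules. Free energy brings a 33.5 kcal/mol barrier at ωB97M-V/def2-TZVP//B3LYP-D3(BJ)/def2-SVP in the gas phase, in free energy (harmonic, 1 atm), above the separated molecules. The Grimme treatment of the low modes yields a 33.7 kcal/mol barrier at ωB97M-V/def2-TZVP//B3LYP-D3(BJ)/def2-SVP in the gas phase, in free energy (low modes after Grimme, 1 atm), above the separated molecules. The standard state of a dissolved species is the reference concentration, unit molarity, at which its free energy is quoted. On that footing the harmonic treatment yields a 31.6 kcal/mol barrier at ωB97M-V/def2-TZVP//B3LYP-D3(BJ)/def2-SVP in the gas phase, in free energy (harmonic, 1 M), above the separated molecules. The Grimme treatment then stands at a 31.8 kcal/mol barrier at ωB97M-V/def2-TZVP//B3LYP-D3(BJ)/def2-SVP in the gas phase, in free energy (low modes after Grimme, 1 M), above the separated molecules.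

The calculation also finds a 23.0 kcal/mol barrier at ωB97M-V/def2-TZVP//B3LYP-D3(BJ)/def2-SVP in the gas phase, in electronic energy, above the complex of the two partners. Free energy from the same zero shows a 27.4 kcal/mol barrier at ωB97M-V/def2-TZVP//B3LYP-D3(BJ)/def2-SVP in the gas phase, in free energy (harmonic, 1 atm), above the complex of the two partners. The Grimme treatment there shows a 25.8 kcal/mol barrier at ωB97M-V/def2-TZVP//B3LYP-D3(BJ)/def2-SVP in the gas phase, in free energy (low modes after Grimme, 1 atm), above the complex of the two partners. Counted from the complex of the two partners the barrier in electronic energy at B3LYP-D3(BJ)/def2-SVP in the gas phase is 8.5 kcal/mol higher than counted from the separated molecules. One caution: in a basis of this size each partner borrows the other's basis functions once the two are close, which lowers the complex and the transition state by a few kcal/mol against the separated molecules (basis-set superposition).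

What remains is where the step leads. The step has a reaction energy of -14.1 kcal/mol at ωB97M-V/def2-TZVP//B3LYP-D3(BJ)/def2-SVP in the gas phase, in electronic energy, between the separate, relaxed molecules of the two sides. The blind forecast of -8.0 kcal/mol for the reaction energy in electronic energy between the separate, relaxed molecules of the two sides at ωB97M-V/def2-TZVP//B3LYP-D3(BJ)/def2-SVP in the gas phase lies 6.1 kcal/mol over the calculated value. The path has a reaction energy of -9.0 kcal/mol at ωB97M-V/def2-TZVP//B3LYP-D3(BJ)/def2-SVP in the gas phase, in electronic energy, between the minima at the two ends of the path. The geometry level returns a reaction energy of -3.0 kcal/mol at B3LYP-D3(BJ)/def2-SVP in the gas phase, in electronic energy, between the minima at the two ends of the path.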